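`C[N:4]([Cl:7])[B-:3]1([c:2]2ccc(Cl)cc2)OCCO1`

The one position that varies in this series is the group on B3, and six groups are tried there: 4-chlorophenyl, 3-cyanophenyl, 3-chlorophenyl, 3,5-difluorophenyl, 4-nitrophenyl and 3-pyridyl. The 4-chlorophenyl member can stand for the common reaction: `C[N:4]([Cl:7])[B-:3]1([c:2]2ccc(Cl)cc2)OCCO1>>C[N:4]([B:3]1OCCO1)[c:2]1ccc(Cl)cc1.[Cl-:7]`. On the left, B3 carries a formal negative charge and is bonded to C2, to N4 and to two oxygens. N4 also bears a methyl group and Cl7. The ring that holds boron has five members: boron, two oxygens and two methylene carbons.

Three bonds change in every member: C2-N4 forms, C2-B3 breaks and N4-Cl7 breaks. The ring carbon C2 passes from boron to nitrogen, and Cl7 departs as chloride. In the product, B3 is neutral and bonded to N4 and the two ring oxygens.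

What differs lies in the six-membered ring that holds C2, outside the three changing bonds. The drawn structures give three groups. In the 4-chlorophenyl and 4-nitrophenyl members, the substituent stands on the ring carbon opposite C2. In the 3-cyanophenyl and 3-chlorophenyl members, one carbon lies between the substituent and C2, and the 3,5-difluorophenyl member, `C[N:4]([Cl:7])[B-:3]1([c:2]2cc(F)cc(F)c2)OCCO1`, has a fluorine at both such places. In the 3-pyridyl member, `C[N:4]([Cl:7])[B-:3]1([c:2]2cccnc2)OCCO1`, a ring nitrogen stands one carbon removed from C2.

How high are the barriers, and how do these groups compare? Throughout, energies are given in electronic energy at ωB97M-V/def2-TZVP//B3LYP-D3(BJ)/ma-def2-SVP (with p functions on hydrogen) in a conductor-like polarizable continuum model of tetrahydrofuran and a barrier is counted from the reactant at its lowest located minimum, unless something else is named; the geometries were optimised in that medium too. Two members with one substituent open the comparison: the barrier in electronic energy above the reactant at its lowest located minimum at ωB97M-V/def2-TZVP//B3LYP-D3(BJ)/ma-def2-SVP (with p functions on hydrogen) in a conductor-like polarizable continuum model of tetrahydrofuran for the 3-cyanophenyl member, 22.9 kcal/mol, is higher than that for the 4-chlorophenyl member, 21.7 kcal/mol. The chlorine at the other ring position comes next, beside the member with two fluorines: the barrier in electronic energy above the reactant at its lowest located minimum at ωB97M-V/def2-TZVP//B3LYP-D3(BJ)/ma-def2-SVP (with p functions on hydrogen) in a conductor-like polarizable continuum model of tetrahydrofuran for the 3-chlorophenyl member, 22.1 kcal/mol, is lower than that for the 3,5-difluorophenyl member, 23.2 kcal/mol. For the group with oxygen on its nitrogen, the calculation arrives at a barrier for the 4-nitrophenyl member of 23.3 kcal/mol in electronic energy above the reactant at its lowest located minimum at ωB97M-V/def2-TZVP//B3LYP-D3(BJ)/ma-def2-SVP (with p functions on hydrogen) in a conductor-like polarizable continuum model of tetrahydrofuran. The member with the ring nitrogen has a barrier for the 3-pyridyl member of 22.3 kcal/mol in electronic energy above the reactant at its lowest located minimum at ωB97M-V/def2-TZVP//B3LYP-D3(BJ)/ma-def2-SVP (with p functions on hydrogen) in a conductor-like polarizable continuum model of tetrahydrofuran. The six lie within a range of 1.6 kcal/mol between the lowest and the highest value of the barrier in electronic energy above the reactant at its lowest located minimum at ωB97M-V/def2-TZVP//B3LYP-D3(BJ)/ma-def2-SVP (with p functions on hydrogen) in a conductor-like polarizable continuum model of tetrahydrofuran in the series.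

Does the reaction energy change along with the barrier? The two members with the substituent opposite C2 have a reaction energy of -61.0 kcal/mol in electronic energy between the separate, relaxed molecules of the two sides at ωB97M-V/def2-TZVP//B3LYP-D3(BJ)/ma-def2-SVP (with p functions on hydrogen) in a conductor-like polarizable continuum model of tetrahydrofuran for the 4-chlorophenyl member and a reaction energy of -60.7 kcal/mol in electronic energy between the separate, relaxed molecules of the two sides at ωB97M-V/def2-TZVP//B3LYP-D3(BJ)/ma-def2-SVP (with p functions on hydrogen) in a conductor-like polarizable continuum model of tetrahydrofuran for the 4-nitrophenyl member. The two with a single substituent one carbon removed from C2 come to a reaction energy of -60.6 kcal/mol in electronic energy between the separate, relaxed molecules of the two sides at ωB97M-V/def2-TZVP//B3LYP-D3(BJ)/ma-def2-SVP (with p functions on hydrogen) in a conductor-like polarizable continuum model of tetrahydrofuran for the 3-chlorophenyl member and a reaction energy of -59.2 kcal/mol in electronic energy between the separate, relaxed molecules of the two sides at ωB97M-V/def2-TZVP//B3LYP-D3(BJ)/ma-def2-SVP (with p functions on hydrogen) in a conductor-like polarizable continuum model of tetrahydrofuran for the 3-cyanophenyl member. The member with two fluorines and the member with the ring nitrogen stand at a reaction energy of -59.9 kcal/mol in electronic energy between the separate, relaxed molecules of the two sides at ωB97M-V/def2-TZVP//B3LYP-D3(BJ)/ma-def2-SVP (with p functions on hydrogen) in a conductor-like polarizable continuum model of tetrahydrofuran for the 3,5-difluorophenyl member and a reaction energy of -59.8 kcal/mol in electronic energy between the separate, relaxed molecules of the two sides at ωB97M-V/def2-TZVP//B3LYP-D3(BJ)/ma-def2-SVP (with p functions on hydrogen) in a conductor-like polarizable continuum model of tetrahydrofuran for the 3-pyridyl member. Across the series the barrier in electronic energy above the reactant at its lowest located minimum at ωB97M-V/def2-TZVP//B3LYP-D3(BJ)/ma-def2-SVP (with p functions on hydrogen) in a conductor-like polarizable continuum model of tetrahydrofuran shows no usable straight-line relation with the reaction energy in electronic energy between the separate, relaxed molecules of the two sides at ωB97M-V/def2-TZVP//B3LYP-D3(BJ)/ma-def2-SVP (with p functions on hydrogen) in a conductor-like polarizable continuum model of tetrahydrofuran.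

The discussion now moves to the transition state, and for its bonds the bond orders are of Wiberg's kind, in the IAO basis, at B3LYP-D3(BJ)/ma-def2-SVP (with p functions on hydrogen). The transition state is early in all six members. How far apart are the two atoms of the new bond there? The optimised structures have C2-N4 at 2.18 Å at the transition state of the 4-chlorophenyl member, C2-N4 at 2.17 Å at the transition state of the 3-chlorophenyl member and C2-N4 at 2.16 Å at the transition state of the 3-cyanophenyl member. The other three members show C2-N4 at 2.16 Å at the transition state of the 3-pyridyl member, C2-N4 at 2.16 Å at the transition state of the 4-nitrophenyl member and C2-N4 at 2.16 Å at the transition state of the 3,5-difluorophenyl member.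

How evenly do the three bonds change? The analysis assigns a synchronicity of 0.69 at the transition state of the 4-chlorophenyl member, a synchronicity of 0.70 at the transition state of the 3-chlorophenyl member and a synchronicity of 0.70 at the transition state of the 3-pyridyl member. The remaining members carry a synchronicity of 0.71 at the transition state of the 3-cyanophenyl member, a synchronicity of 0.71 at the transition state of the 4-nitrophenyl member and a synchronicity of 0.71 at the transition state of the 3,5-difluorophenyl member.

Which bond has come furthest in a single member? C2-N4 has made 23% of its change in bond order at the transition state of the 4-chlorophenyl member, C2-B3 has made 27% of its change in bond order and N4-Cl7 has made 59% of its change in bond order. At the transition state of the 4-chlorophenyl member, N4-Cl7 is further along than C2-N4. The same question can be put to the 4-nitrophenyl member. C2-N4 has made 23% of its change in bond order at the transition state of the 4-nitrophenyl member, C2-B3 has made 31% of its change in bond order and N4-Cl7 has made 61% of its change in bond order. At the transition state of the 4-nitrophenyl member, C2-B3 is less advanced than N4-Cl7.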